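`C[C:8](C)=[C:7]=O.Fc1cc(F)cc([CH:5]=[O:1])c1>>C[C:8]1(C)[C:7](=O)[O:1][C@H:5]1c1cc(F)cc(F)c1`

`C[C:8](C)=[C:7]=O.CCC[CH:5]=[O:1]>>CCC[C@@H:5]1[C:8](C)(C)[C:7](=O)[O:1]1`

One class holds both reactions shown: taken from left to right as drawn, either one is a [2+2] cycloaddition of a ketene with a carbonyl compound to a beta-lactone.

One swap between the two structures: the group on C5 of the aldehyde is 3,5-difluorophenyl in the 3,5-difluorophenyl member and propyl in the propyl member. The rest of the drawing applies to both members, so I'll write it once.

Left-hand side: two separate molecules. One is the ketene, where C8 carries two methyl groups and is double-bonded to C7, and C7 is double-bonded to its oxygen. The other is the aldehyde, where C5 holds a hydrogen and the varied group and is double-bonded to O1.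

Right-hand side: one molecule, the beta-lactone, whose four-membered ring runs C8, C7, O1, C5 and back to C8. Two bonds stand here that the left-hand side lacks: C8-C5 and C7-O1, both new. Two double bonds are gone: C8-C7 drops to a single bond, and C5-O1 drops to a single bond.

The changed group sits directly on C5 on both sides, so it is on an atom whose bonds change. On the left, that atom is the carbonyl carbon. On the right, it is a ring carbon with O1 and C8 as neighbours. In the 3,5-difluorophenyl member a carbon of the phenyl ring is attached to C5, and the two fluorines are further off. In the propyl member the methylene end of the three-carbon chain is attached to C5.

Structures are not part of the comparison: reactants and products are those optimised at B3LYP-D3(BJ)/def2-SVP for both levels; for both members the reaction energy is taken between the separate, relaxed molecules of the two sides, right-hand side less left-hand side; gas phase and electronic energy are common to the four reaction energies; two reaction energies within 1.0 kcal/mol of each other are too close to call; otherwise the more negative one is named as the lower.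

At B3LYP/def2-SVP, -25.1 kcal/mol is computed as the reaction energy of the 3,5-difluorophenyl member, -28.3 kcal/mol as that of the propyl member, so that the propyl member lies 3.2 kcal/mol lower.

At B3LYP-D3(BJ)/def2-SVP the reaction energy of the 3,5-difluorophenyl member is -32.5 kcal/mol and that of the propyl member -34.3 kcal/mol; the two differ by 1.8 kcal/mol, with the propyl member the lower.

The propyl member's reaction energy less the 3,5-difluorophenyl member's equals the energy of an exchange on paper, in which the propyl member's reaction runs forwards and the 3,5-difluorophenyl member's backwards.

Between B3LYP/def2-SVP and B3LYP-D3(BJ)/def2-SVP the shifts in reaction energy are -7.4 kcal/mol for the 3,5-difluorophenyl member, -6.0 kcal/mol for the propyl member: the difference goes from -3.2 kcal/mol to -1.8 kcal/mol, a change of 1.4 kcal/mol.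

For 461 pairs from 357 reactions of the class, the median shift of a reaction energy is 5.4 kcal/mol in size, the median change of a difference 0.9 kcal/mol; eight in ten differences change by 1.5 kcal/mol or less; for the 396 pairs that can be ranked at B3LYP/def2-SVP, the ranking at B3LYP-D3(BJ)/def2-SVP is the same in 379, reversed in none and too close to call in 17; that count includes this pair.

On a further pair from this class, the difference at B3LYP/def2-SVP is kept as the estimate at B3LYP-D3(BJ)/def2-SVP, with 1.5 kcal/mol either way covering eight cases out of ten; of the 396 ranked pairs the ranking survives in 379; one reaction energy alone shifts by 5.4 kcal/mol in the median, at least double the 0.9 kcal/mol of a difference; the counts compare one setting with the other and give no verdict on either level.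

For this pair the rule is off by 1.4 kcal/mol, a miss within the 1.5 kcal/mol that covers eight pairs in ten; and the propyl member keeps the lower reaction energy from B3LYP/def2-SVP to B3LYP-D3(BJ)/def2-SVP.

How often such an estimate holds was counted on some computed cases of the class; for further cases it may hold less often.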